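In `CO[C:6]1=[CH:9][CH2:7][C:1](=O)[O:4][CH2:8]1>>CO[C:6]([CH:9]=[CH2:7])=[CH2:8].O=[C:1]=[O:4]`, a methoxy group stands on C6 and a carbonyl oxygen on C1, and the ring neighbours of these two carbons, C9, C8, C7 and O4, carry no further substituent. The step drawn here, read from left to right, is a retro-hetero-Diels-Alder loss of carbon dioxide from a 3,6-dihydro-2-pyranone to a diene. The reactant is a six-membered ring of five carbons and one oxygen. C1 is the carbonyl carbon of a cyclic ester: besides its carbonyl oxygen it is joined to the ring oxygen O4 and to the methylene carbon C7. O4 links C1 to a second methylene carbon, C8. C8 is bonded to C6, which carries the methoxy group and shares the ring double bond with C9. C9 bears one hydrogen and closes the ring through C7. Two bonds are cut in this step, one on each side of the ester group: C7-C1 breaks, and C8-O4 breaks. Four bonds between atoms already joined change their order. O4-C1 rises to a double bond, and C1 leaves the ring as the central carbon of carbon dioxide, with O4 and the former carbonyl oxygen as its two oxygens. C7-C9 rises to a double bond, C6-C8 rises to a double bond, and C9-C6 drops to a single bond. The open chain of four carbons is a diene with methylene ends at C7 and C8, and C6, an inner carbon of that diene, still bears the methoxy group. No bond to hydrogen changes. Barriers from the reactant at its lowest located minimum, in electronic energy, in the gas phase, on geometries optimised at B3LYP-D3(BJ)/def2-SVP. Between M06-2X/def2-TZVP and ωB97M-V/def2-TZVP this step's barrier moves by -1.7 kcal/mol: from 52.5 kcal/mol to 50.8 kcal/mol. Over 476 steps of the class, computed alike, that change has a median of -1.4 kcal/mol; its middle eight tenths run from -1.8 kcal/mol to -0.9 kcal/mol: this step lies inside that span. Add the class's median to a barrier at M06-2X/def2-TZVP: in eight of ten or more of these steps the sum lay within 0.5 kcal/mol of the barrier at ωB97M-V/def2-TZVP; on a next step of the class allow for as much. For this step too the sum came within the allowance: 51.1 kcal/mol, 0.3 kcal/mol from its barrier at ωB97M-V/def2-TZVP.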